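`C/[N:6]=[N+:8](\C)[N-:5]c1ccc(F)cc1.Cl[C:4]#[CH:2]>>C[N:6]1[N:8](C)[N:5](c2ccc(F)cc2)[CH:2]=[C:4]1Cl`

`C/[N:6]=[N+:8](\C)[N-:5]c1c(F)c(F)c(F)c(F)c1F.Cl[C:4]#[CH:2]>>C[N:6]1[N:8](C)[N:5](c2c(F)c(F)c(F)c(F)c2F)[CH:2]=[C:4]1Cl`

One class holds both reactions shown: taken from left to right as drawn, either one is a 1,3-dipolar cycloaddition of an azimine to an alkyne.

The 4-fluorophenyl member and the pentafluorophenyl member differ in one thing, the aryl ring on N5: the 4-fluorophenyl member carries one fluorine on that ring, on the carbon opposite the one bound to N5, and the pentafluorophenyl member carries fluorine on all five ring carbons not bound to N5. On the left-hand side of each reaction stand two molecules. One is the azimine, a chain of N6, N8 and N5 with a methyl group on N6 and another on N8, a formal plus charge on N8 and a formal minus charge on N5. The other is the alkyne, with chlorine on C4 and hydrogen on C2. On the right-hand side stands one molecule, a five-membered ring of N6, N8, N5, C2 and C4 with no formal charges. The right-hand side has two bonds that the left-hand side lacks: N6-C4 and N5-C2. No bond is gone outright. N6-N8, a double bond on the left, drops to a single bond. C4-C2, a triple bond on the left, is a double bond on the right. On both sides the aryl ring sits directly on N5, so the changed group stands on an atom that takes a new bond. Its fluorines stand further off, on ring carbons, none of them an atom whose bonds change.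

What is compared throughout is the reaction energy at B3LYP-D3(BJ)/def2-SVP in the gas phase; reactants and products keep the structures optimised at B3LYP-D3(BJ)/def2-SVP, where their harmonic frequencies are computed as well; lower means further towards the negative; at 1.0 kcal/mol or less apart, two reaction energies are too close to call; either member's reaction energy is a difference between the separate, relaxed molecules of the two sides: right-hand side less left-hand side; the conditions behind a free energy are an ideal gas at 1 atm for each molecule, and 298.15 K; both reactions join two molecules into one; the entropy lost with the free motion of two molecules enters only the free energy, with a plus sign.

For the reaction energy in electronic energy the calculation returns -60.3 kcal/mol for the 4-fluorophenyl member and -59.1 kcal/mol for the pentafluorophenyl member; the two differ by 1.2 kcal/mol, with the 4-fluorophenyl member the lower.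

In free energy the 4-fluorophenyl member shows a reaction energy of -45.1 kcal/mol, the pentafluorophenyl member one of -44.1 kcal/mol, 1.0 kcal/mol from each other: no lower member is named.

Run the pentafluorophenyl member's reaction forwards and the 4-fluorophenyl member's backwards, on paper: the energy of that exchange is the pentafluorophenyl member's reaction energy less the 4-fluorophenyl member's.

From electronic energy to free energy, +15.2 kcal/mol is the shift of the 4-fluorophenyl member's reaction energy and +15.0 kcal/mol that of the pentafluorophenyl member's; the difference reads +1.2 kcal/mol in electronic energy and +1.0 kcal/mol in free energy and so changes by 0.2 kcal/mol.

For this class the count runs over 570 pairs, which draw on 377 reactions: a pair's difference changes by a median of 0.7 kcal/mol, against 17.1 kcal/mol for a reaction energy alone, both as sizes; in eight pairs out of ten the change is 1.3 kcal/mol or less; of 447 pairs with a lower member in electronic energy, that member is still the lower in free energy in 418, the other one in 1, and the call is too close in 28; that count includes this pair.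

Given a further pair from this class, take the difference as it stands in electronic energy and use that value in free energy: eight pairs out of ten stay within 1.3 kcal/mol; in 418 of the 447 ranked pairs the lower member stays the same; one reaction energy alone shifts by 17.1 kcal/mol in the median, at least double the 0.7 kcal/mol of a difference; agreement between the two settings is counted; the accuracy of the harmonic treatment is a separate matter.

Carried over unchanged, this pair's difference would be off by 0.2 kcal/mol, within the 1.3 kcal/mol allowed; the 4-fluorophenyl member lies lower in electronic energy, while in free energy no lower member can be named.

How often such an estimate holds was counted on some computed cases of the class; for further cases it may hold less often.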